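`[Pd+:4]([c:7]1c(C2CCN(c3ccc(cc3F)N3C[C@@H](OC3=O)C[NH:8]C(=O)C)CC=2)con1)(<-[P:3](C)(C)C)<-[OH:2][B-:5]1([c:1]2ccc(F)cc2)OCC[O:6]1`

Next to the metal sit an isoxazole ring, held through its carbon C7, a phosphine, and the hydroxy oxygen O2, which also holds boron. The drawing of the step is `[Pd+:4]([c:7]1c(C2CCN(c3ccc(cc3F)N3C[C@@H](OC3=O)C[NH:8]C(=O)C)CC=2)con1)(<-[P:3](C)(C)C)<-[OH:2][B-:5]1([c:1]2ccc(F)cc2)OCC[O:6]1>>[Pd:4](<-[OH:2][B:5]1[O:6]CCO1)([c:1]1ccc(cc1)F)([c:7]1nocc1C1=CCN(CC1)c1c(cc(cc1)N1C(=O)O[C@H](C1)C[NH:8]C(C)=O)F)<-[P:3](C)(C)C`. The structures and energies come from OrbMol v2, which is a neural network potential. The phosphine is trimethylphosphine, bound through P3. Boron B5 carries O2, a fluorophenyl ring through C1, and both oxygens of a five-membered ring, O6 among them. The carbon beside C7 on the isoxazole leads to a six-membered ring containing nitrogen, then through a fluorinated benzene ring to an oxazolidinone, whose side chain ends in an acetamide with its hydrogen H8. The start carries a positive charge on palladium and a negative charge on boron, while the end form is neutral at both atoms. What happens here is a transmetalation from a bound boronate. C1 leaves B5 for Pd4.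

Does C1 already touch the metal at the start? The drawing leaves it out, but C1 bridges B5 and Pd4 from the start. How are the groups arranged around palladium as the ring crosses over? At the transition state C1 stands opposite P3, and O2 opposite C7. How far has each bond of the moving carbon travelled? Pd4-C1 is 2.31 Å before the step, 2.13 Å at the saddle point and 2.04 Å after the step. C1-B5 is 1.64 Å before the step and 2.02 Å at the saddle. What happens at boron as its carbon departs? Before the step B5-O2 is 1.55 Å, at the transition state 1.47 Å, after the step 1.40 Å. The total of the angles between the oxygens at B5 goes from 328° before the step to 343° at the saddle and to 360° after the step. What do the bonds that stay on palladium do? Pd4-P3 moves from 2.23 Å before the step to 2.29 Å in the transition structure and to 2.35 Å after the step. Pd4-C7 stays at 1.97 Å throughout. What becomes of the contact between the far acetamide end and the boron ring? The contact H8···O6 passes from 2.0 Å through 7.5 Å at the saddle point to 7.4 Å. The potential imitates ωB97M-V with def2-TZVPD.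

The energies complete the account of the three points. Numbers mean gas-phase electronic energy, measured from the starting form. The saddle point sets a 16.1 kcal/mol barrier. One starting conformer stands behind the barrier. Counted from the start, the final form is 4.7 kcal/mol higher. The final form faces a barrier of 11.4 kcal/mol for the way back. Only this step of the coupling was computed, starting from the bound boronate.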